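In `COC(=O)O[c:13]1[c:3]([O:2][CH2:5][CH:10]=[CH2:6])[cH:12][cH:7][cH:11][cH:9]1>>COC(=O)O[C@@:13]1([CH2:6][CH:10]=[CH2:5])[C:3](=[O:2])[CH:12]=[CH:7][CH:11]=[CH:9]1`, the bond C13-C6 forms and the bond O2-C5 breaks. The labels show an allyl chain hanging from O2 on the ring carbon C3, while the neighbouring ring carbon C13 carries the oxygen of the methyl carbonate group. The chain is therefore handed across the ring edge: its terminal carbon C6 attaches to C13, and C5 parts from O2. C3-O2 rises to a double bond, the ketone of the product. In the chain, C5-C10 rises to a double bond and C10-C6 drops to a single bond. In the ring, C12-C7 and C11-C9 rise to double bonds and C7-C11 drops to a single bond. The step drawn here, read from left to right, is a Claisen-type [3,3]-sigmatropic rearrangement of an allyl vinyl or allyl aryl ether, sulfide or amine.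

Two questions stand open once the structures are read. How high does the saddle point lie? And how far does that figure move when the kind of energy, the level or the medium changes? Throughout, the level is ωB97M-V/def2-TZVP//B3LYP-D3(BJ)/def2-SVP in the gas phase, the energies are given in electronic energy and a barrier is counted from the reactant at its lowest located minimum, unless something else is named. On that footing, the calculation places the chair transition state at a 42.2 kcal/mol barrier in electronic energy above the reactant at its lowest located minimum at ωB97M-V/def2-TZVP//B3LYP-D3(BJ)/def2-SVP in the gas phase.

Bare electronic energy is only the starting point. With the zero-point term included, the saddle point stands at a 40.1 kcal/mol barrier in electronic energy with zero-point energy above the reactant at its lowest located minimum at ωB97M-V/def2-TZVP//B3LYP-D3(BJ)/def2-SVP in the gas phase. Thermal terms then give a 39.9 kcal/mol barrier in enthalpy above the reactant at its lowest located minimum at ωB97M-V/def2-TZVP//B3LYP-D3(BJ)/def2-SVP in the gas phase.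

The free energy of activation is the difference in Gibbs free energy between the transition state and the reactant, the quantity that enters the rate constant of transition state theory. For this rearrangement, the calculation arrives at a 40.7 kcal/mol barrier in free energy (harmonic, 1 atm) above the reactant at its lowest located minimum at ωB97M-V/def2-TZVP//B3LYP-D3(BJ)/def2-SVP in the gas phase. The treatment of the low modes is the next choice, and it gives a 40.5 kcal/mol barrier in free energy (low modes after Grimme, 1 atm) above the reactant at its lowest located minimum at ωB97M-V/def2-TZVP//B3LYP-D3(BJ)/def2-SVP in the gas phase. The standard state is the last choice in this series. One entry under the other standard state is a 40.7 kcal/mol barrier in free energy (harmonic, 1 M) above the reactant at its lowest located minimum at ωB97M-V/def2-TZVP//B3LYP-D3(BJ)/def2-SVP in the gas phase. The remaining entry is a 40.5 kcal/mol barrier in free energy (low modes after Grimme, 1 M) above the reactant at its lowest located minimum at ωB97M-V/def2-TZVP//B3LYP-D3(BJ)/def2-SVP in the gas phase.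

The next variable is the level of theory, back in electronic energy. Level after level on the same structures (the saddle point and the minima on both sides, from B3LYP-D3(BJ)/def2-SVP), the barrier in electronic energy above the reactant at its lowest located minimum in the gas phase reads 35.4 kcal/mol at B3LYP-D3(BJ)/def2-SVP, 43.6 kcal/mol at M06-2X/def2-TZVP, 39.3 kcal/mol at PBE0-D3(BJ)/def2-SVP, 42.7 kcal/mol at ωB97X-D/def2-TZVP and 42.2 kcal/mol at ωB97M-V/def2-TZVP.

The continuum media come last. For the first solvent, the barrier, counted from the reactant at its lowest located minimum, moves by 0.6 kcal/mol on the way from the gas phase into the SMD (solvation model based on density) continuum model of acetonitrile, at B3LYP-D3(BJ)/def2-SVP, in electronic energy: the two values count as about the same. Turning to the other solvent, the barrier, counted from the reactant at its lowest located minimum, moves by 0.6 kcal/mol on the way from the gas phase into the SMD (solvation model based on density) continuum model of toluene, at B3LYP-D3(BJ)/def2-SVP, in electronic energy: the two values count as about the same.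

The step has an 11.6 kcal/mol reaction energy in electronic energy between the minima at the two ends of the path at B3LYP-D3(BJ)/def2-SVP in the gas phase. It also has a 9.3 kcal/mol reaction energy in electronic energy between the minima at the two ends of the path at ωB97M-V/def2-TZVP//B3LYP-D3(BJ)/def2-SVP in the gas phase.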